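The reaction as drawn is `c1coc([C:5]2=[CH:7][CH2:9][C:4](=[O:8])[CH2:1]2)n1>>[O+:8]#[C-:4].c1coc([C:5]([CH:7]=[CH2:9])=[CH2:1])n1`. C4 is a carbonyl carbon: it bears O8 and stands between two methylene carbons, C1 and C9. C1 is bonded to C5, which carries an oxazole ring, joined through the ring carbon between that ring's oxygen and nitrogen. C9 is bonded to C7, which bears one hydrogen, and C5 and C7 share a double bond.

What stands on each side? The left side holds one molecule, the cyclic ketone `O=C1CC=C(c2ncco2)C1`, whose all-carbon ring has five members. The right side holds two, carbon monoxide `[C-]#[O+]` and the diene `C=CC(=C)c1ncco1`.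

As drawn, from left to right, this step is a cheletropic loss of carbon monoxide from a cyclic ketone to a diene.

Which bonds are gone? C9-C4 and C1-C4 break, and C4 leaves with O8. In the product C4-O8 is drawn as a triple bond, with a formal positive charge on O8 and a formal negative charge on C4.

Which bonds are new? No pair of atoms becomes newly bonded. C9-C7 rises to a double bond, C5-C1 rises to a double bond, and C7-C5 drops to a single bond. The diene's chain of four carbons runs C1, C5, C7, C9.

The energies are electronic, in the gas phase; a reaction energy is the difference between the separate, relaxed molecules of the two sides; the geometries come from B3LYP-D3(BJ)/def2-SVP and stay the same at both levels. At B3LYP/def2-SVP this step's reaction energy is 29.0 kcal/mol; at B3LYP-D3(BJ)/def2-SVP it is 31.8 kcal/mol; that is a shift of +2.8 kcal/mol. Among the 454 steps counted for this class, the shift has a median of +3.7 kcal/mol, eight of ten from +2.7 kcal/mol to +4.2 kcal/mol; among those counted, this step lies inside that span. As to a further step of the class, the reaction energy at B3LYP-D3(BJ)/def2-SVP is estimated as the one at B3LYP/def2-SVP plus 3.7 kcal/mol, allowing 1.0 kcal/mol, that span's farthest reach from its median; such a margin covers the move from one level to the other and says nothing of the error left at the second. On this step: 29.0 kcal/mol plus 3.7 kcal/mol gives 32.7 kcal/mol; the calculation at B3LYP-D3(BJ)/def2-SVP has 31.8 kcal/mol; the difference, 0.9 kcal/mol, is inside the margin.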